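`COC(=O)c1ccc(-c2ccc(-[c:1]3[n:2][s:5][c:4](=O)[o:3]3)o2)cc1`

Take the bonds that have to be made and broken among the labelled atoms C1, N2, O3, C4 and S5, and read them from the reaction as drawn: `COC(=O)c1ccc(-c2ccc(-[c:1]3[n:2][s:5][c:4](=O)[o:3]3)o2)cc1>>COC(=O)c1ccc(-c2ccc([C:1]#[N+:2][S-:5])o2)cc1.O=[C:4]=[O:3]`. The step drawn here, read from left to right, is a loss of carbon dioxide from a 1,3,4-oxathiazol-2-one to a nitrile sulfide.

What do you have on the left? One molecule, built from three rings in a row. At one end stands a benzene ring with a methyl ester group. Para to that group, the benzene ring is joined to a furan ring, at a carbon next to the furan oxygen. The other carbon next to the furan oxygen is bonded to C1, and C1 belongs to the third ring. That ring has five atoms, which you can walk as C1, N2, S5, C4, O3 and back to C1.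

What sits on the reacting atoms? C1 bears the furan ring. C4 bears a carbonyl oxygen outside the ring. N2, O3 and S5 bear nothing outside the ring, and none of the five ring atoms carries a hydrogen.

Now the changes. Which bonds break? Two of them: C1-O3 breaks, and S5-C4 breaks. Both are bonds of the five-membered ring, and O3 and C4 are the neighbouring pair that leaves it. Which bonds form? The drawing has no new bond between atoms that were apart. Two existing bonds change order: C4-O3 rises to a double bond, and C1-N2 rises to a triple bond.

What do you have on the right? Two molecules, and the five-membered ring is gone. C4 now bears two double bonds to oxygen, as carbon dioxide. The other molecule has a new end group on its furan ring, the chain C1, N2, S5, with a formal positive charge on N2 and a formal negative charge on S5.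

B3LYP-D3(BJ)/def2-SVP for energies, geometries and harmonic frequencies alike, an ideal gas at 298.15 K and 1 atm; in this class one molecule passes through the saddle point, and barriers count from the reactant at its lowest located minimum. The Gibbs free energy of activation is the electronic barrier plus the changes in zero-point energy and thermal enthalpy, plus the entropy term, which is minus the temperature times the change in entropy. A correction of -4.0 kcal/mol leads from 35.2 kcal/mol in electronic energy to 31.2 kcal/mol in free energy. The entropy term alone comes to -2.4 kcal/mol: a single molecule keeps its translation and nearly all its rotation on the way to the saddle point. Over 197 counted reactions of the class: a median of -3.4 kcal/mol, -4.0 kcal/mol to -2.9 kcal/mol for four in five; here it lies at the lower end of that range. A margin of 0.6 kcal/mol around the electronic barrier less 3.4 kcal/mol took in at least four in five of these reactions: keep it for a further reaction. 35.2 kcal/mol less 3.4 kcal/mol leaves 31.8 kcal/mol; computed: 31.2 kcal/mol; the gap, 0.6 kcal/mol, lies inside the margin. This step's electronic barrier is better taken from ωB97M-V/def2-TZVP, which on the same geometries gives 43.6 kcal/mol.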